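`C[C@@H:1]1[CH:3]=[C:2](F)[CH2:9][S:4]1(=O)=O`

I start with what is drawn. The reactant is a five-membered ring. Its members are S4, C1, C3, C2 and C9. S4 carries two oxygens. C1 carries a methyl group and one hydrogen. C2 carries a fluorine. C3 carries one hydrogen and is double-bonded to C2. C9 is a ring methylene between C2 and S4. That is everything around the reacting atoms.

Now I write the step down: `C[C@@H:1]1[CH:3]=[C:2](F)[CH2:9][S:4]1(=O)=O>>C/[CH:1]=[CH:3]/[C:2](F)=[CH2:9].O=[S:4]=O`.

The step drawn here, read from left to right, is a cheletropic loss of sulfur dioxide from a 3-sulfolene to a diene.

I list what has to change. C1-S4 breaks. C9-S4 breaks. C1-C3 rises to a double bond. C2-C9 rises to a double bond. C3-C2 drops to a single bond. The sulfur leaves with both its oxygens. The four ring carbons stay joined as a chain. In the diene, the methyl group sits on C1, a terminal carbon of that chain, and the fluorine sits on C2, an inner one.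

What should happen, judging from the structures alone? I take the forecaster's line. The forecaster reasoned that only the ring would hold the two breaking bonds to one event. It expected one transition state, with no intermediate in which a single carbon-sulfur bond is cut. The forecaster argued that a discrete radical or zwitterion would cost far more. The path should then run in one stage.

Next, the two bonds to sulfur. The forecaster judged them unequal. C1 should carry partial radical or anionic character better, the forecaster argued, since it bears the methyl group, but the anionic part is mistaken: a methyl group stabilises a radical and usually destabilises a carbanion. In the forecaster's view C9 should be less comfortable with that character, since it stands next to the fluorinated carbon, but here too the anionic part is mistaken: the fluorine's inductive pull would stabilise a negative charge. The forecaster expected C1-S4 to lengthen first and C9-S4 to come after it.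

Then the height. The forecaster argued that cutting two carbon-sulfur bonds against the gain of conjugation would be uphill in electronic energy. The transition state should therefore sit about midway along the path. It expected the methyl group on C1 to shave a little off the barrier.

I carry three questions into the calculation. How high is the top? Where does it stand? Do the two bonds to sulfur go in sequence?

Now the energies. What follows is electronic energy at B3LYP-D3(BJ)/def2-SVP in the gas phase wherever nothing else is named, with each barrier counted from the minimum at the reactant end of the path. For the bonds I need one more convention. The bond orders are of Wiberg's kind, in the IAO basis.

How many stages does the path have? The blind forecast that the path would run in one stage holds: the path runs in one stage.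

I walk along that stretch now. On the way up I want the two bonds to sulfur side by side, with the energy next to them.

At 49% of the stretch of the path in which the bonds change the electronic energy at B3LYP-D3(BJ)/def2-SVP in the gas phase is 18.1 kcal/mol above the minimum at the reactant end of the path, with C1-S4 at 2.38 Å (bond order 0.33), C9-S4 at 2.14 Å (0.46).

Where is the top? The transition state comes at 52% of the stretch of the path in which the bonds change.

How high is it? The calculation places there a barrier in electronic energy above the minimum at the reactant end of the path at B3LYP-D3(BJ)/def2-SVP in the gas phase that comes to 18.2 kcal/mol. Beside it I set a barrier in electronic energy above the minimum at the reactant end of the path at ωB97M-V/def2-TZVP//B3LYP-D3(BJ)/def2-SVP in the gas phase that comes to 31.2 kcal/mol.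

On the height, the blind forecast of 32.0 kcal/mol for the barrier in electronic energy above the minimum at the reactant end of the path at B3LYP-D3(BJ)/def2-SVP in the gas phase came out 13.8 kcal/mol too high.

As for the place of the top along the path, the blind forecast that the transition state would be central holds: judged by how far the bond changes have come, the transition state is central.

Do the two carbon-sulfur bonds break one after the other? The forecast that C1-S4 would change before C9-S4 along the path has the numbers leaning for it: they put C1-S4 ahead, though not by enough on every measure for a firm call.

I go on past the top and look at the same two bonds once more.

At 74% of the stretch of the path in which the bonds change the electronic energy at B3LYP-D3(BJ)/def2-SVP in the gas phase is 13.7 kcal/mol above the minimum at the reactant end of the path, with C1-S4 at 2.62 Å (bond order 0.12), C9-S4 at 2.47 Å (0.19).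

At 74% of that stretch the path is not yet at its end: the energy there lies 13.5 kcal/mol above the minimum at the product end of the path.

For the whole step the calculation gives a reaction energy in electronic energy between the minima at the two ends of the path at B3LYP-D3(BJ)/def2-SVP in the gas phase that comes to 0.2 kcal/mol. For steps of this kind the more reliable ωB97M-V/def2-TZVP puts the reaction energy about 13 kcal/mol higher than B3LYP-D3(BJ)/def2-SVP does, which would make it about +13 kcal/mol for this step.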